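The reactant `O=C[c:7]1o[n:6][c:9](O)[cH:8]1` is a five-membered ring made of one oxygen, the nitrogen N6 and the three carbons C9, C8 and C7. C7 sits next to the ring oxygen and carries the aldehyde group. C9 sits next to N6 and carries the hydroxyl group. C8, between these two carbons, bears only a hydrogen.

What has to happen to reach `O=C[C:7]12O[N:6]1[C:9](O)=[CH:8]2`? C7 and N6 both flank the ring oxygen and are unbonded in the reactant. In the product they are joined: C7-N6 forms. This new bond cuts across the old ring, so the product holds a three-membered ring of C7, the oxygen and N6, fused to a four-membered ring of C7, C8, C9 and N6. No bond of the drawn reactant breaks. As drawn, C7-C8 drops to a single bond, C9-C8 rises to a double bond, and C9-N6 drops to a single bond. The aldehyde group and the hydroxyl group stay where they were.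

Where do the geometries come from? The saddle point and the minima on both sides of it were optimised at B3LYP-D3(BJ)/def2-SVP, and each further level is a single point on those structures. For the energies one convention applies: unless something else is named, an energy here is an electronic energy at B3LYP-D3(BJ)/def2-SVP in the gas phase, and a barrier is counted from the minimum at the reactant end of the path.

How does the barrier of this step differ when the level is changed? The levels are taken with the closest relative of the geometry's own level at the head, then the two that use the triple-zeta basis set.

What does leaving out the dispersion term do? In the calculation, going from B3LYP-D3(BJ)/def2-SVP to B3LYP/def2-SVP//B3LYP-D3(BJ)/def2-SVP, in electronic energy in the gas phase, moves the barrier, counted from the minimum at the reactant end of the path, by 0.3 kcal/mol, which counts as about the same.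

What of the next level in the row? Here going from B3LYP-D3(BJ)/def2-SVP to M06-2X/def2-TZVP//B3LYP-D3(BJ)/def2-SVP, in electronic energy in the gas phase, lowers the barrier, counted from the minimum at the reactant end of the path, by 2.9 kcal/mol.

And the remaining one? For this level, going from B3LYP-D3(BJ)/def2-SVP to ωB97M-V/def2-TZVP//B3LYP-D3(BJ)/def2-SVP, in electronic energy in the gas phase, lowers the barrier, counted from the minimum at the reactant end of the path, by 4.4 kcal/mol.

How high, then, is the climb from the five-membered ring to the saddle point at each of these levels? Computed side by side, on the geometries optimised at B3LYP-D3(BJ)/def2-SVP, the saddle point's and those of the minima on both sides, the barrier in electronic energy above the minimum at the reactant end of the path in the gas phase comes to 99.1 kcal/mol at B3LYP-D3(BJ)/def2-SVP, 98.7 kcal/mol at B3LYP/def2-SVP, 96.1 kcal/mol at M06-2X/def2-TZVP and 94.7 kcal/mol at ωB97M-V/def2-TZVP.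

How do the two ends of the path stand to each other? The geometry's own level yields a reaction energy of 75.5 kcal/mol in electronic energy between the minima at the two ends of the path at B3LYP-D3(BJ)/def2-SVP in the gas phase. The single point with the dispersion term removed has a reaction energy of 75.1 kcal/mol in electronic energy between the minima at the two ends of the path at B3LYP/def2-SVP//B3LYP-D3(BJ)/def2-SVP in the gas phase. Next comes a reaction energy of 69.1 kcal/mol in electronic energy between the minima at the two ends of the path at M06-2X/def2-TZVP//B3LYP-D3(BJ)/def2-SVP in the gas phase. The row closes with a reaction energy of 69.1 kcal/mol in electronic energy between the minima at the two ends of the path at ωB97M-V/def2-TZVP//B3LYP-D3(BJ)/def2-SVP in the gas phase.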